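`COC(=O)[C@:4]12[C@@H](OC(C)=O)C[C@H:6]([CH:7]=[CH:8]1)[O:1][C:9]2=O`

A: C4 is a quaternary ring carbon. It carries the methyl ester group, and its neighbours are C8, C9 and a ring carbon bearing an acetoxy group. C9 is the lactone carbonyl carbon, tied through O1 to C6, and C6 is also bonded to a ring methylene and to C7. C7 and C8 share the one ring double bond.

B: And the step itself?

A: As drawn, it is `COC(=O)[C@:4]12[C@@H](OC(C)=O)C[C@H:6]([CH:7]=[CH:8]1)[O:1][C:9]2=O>>COC(=O)[C:4]1=[CH:8][CH:7]=[CH:6]C[C@@H]1OC(C)=O.O=[C:9]=[O:1]`. The step drawn here, read from left to right, is a retro-Diels-Alder loss of carbon dioxide from the bicyclic adduct of a 2-pyrone and an alkene.

B: Which bonds must change?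

A: C4-C9 and C6-O1 break, and C9 leaves with O1 as carbon dioxide. C4-C8, C7-C6 and C9-O1 each rise to a double bond, and C8-C7 drops to a single bond. The ring that remains has six carbons.

B: What would one anticipate from those structures alone?

A: The forecaster pictured both bonds going in one smooth stage through a single transition state, with no intermediate. It expected C4-C9 to change ahead of C6-O1, because the carbon-carbon bond should be the weaker one and the forming double bond at C4 could conjugate with the ester carbonyl. The forecaster argued that the new diene and the carbon dioxide would roughly offset the two broken bonds, so the transition state should lie near the middle of the path. Ester stabilization at C4 should lower the barrier somewhat.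

B: What do the numbers refer to?

A: Energies are given in electronic energy at B3LYP-D3(BJ)/def2-SVP in the gas phase, unless something else is named, and a barrier is counted from the minimum at the reactant end of the path. The bond orders are of Wiberg's kind, in the IAO basis.

B: Then how do C4-C9 and C6-O1 stand partway up the climb?

A: At 24% of the stretch of the path in which the bonds change the electronic energy at B3LYP-D3(BJ)/def2-SVP in the gas phase is 19.8 kcal/mol above the minimum at the reactant end of the path, with C4-C9 at 1.63 Å (bond order 0.80), C6-O1 at 1.85 Å (0.65).

B: Where does the transition state lie?

A: The transition state lies at 50% of the stretch of the path in which the bonds change. The blind forecast that the transition state would be central holds: judged by how far the bond changes have come at the transition state, 54% on average (under 40% early, over 60% late), the transition state is central; the per cent of the stretch says where it lies on the way, which is another measure.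

B: How high is that saddle point?

A: The calculation gives a barrier in electronic energy above the minimum at the reactant end of the path at ωB97M-V/def2-TZVP//B3LYP-D3(BJ)/def2-SVP in the gas phase that comes to 35.7 kcal/mol. Beside it stands a barrier in electronic energy above the minimum at the reactant end of the path at B3LYP-D3(BJ)/def2-SVP in the gas phase that comes to 29.2 kcal/mol. The blind forecast of 32.0 kcal/mol for the barrier in electronic energy above the minimum at the reactant end of the path at B3LYP-D3(BJ)/def2-SVP in the gas phase lies 2.8 kcal/mol over the calculated value.

B: Do C4-C9 and C6-O1 change together or one after the other?

A: C4-C9 reaches half of its change at 55% of the stretch of the path in which the bonds change. C6-O1 reaches half of its change at 41% of that stretch. At the transition state, C4-C9 is less advanced than C6-O1. The blind forecast that C4-C9 would change before C6-O1 along the path has the numbers leaning against it: they put C6-O1 ahead, though not by enough on every measure for a firm call. Now the profile as a whole. The forecast that the path would run in one stage holds: the path has a single stage.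

B: Past the saddle point, where do C4-C9 and C6-O1 stand?

A: At 77% of the stretch of the path in which the bonds change the electronic energy at B3LYP-D3(BJ)/def2-SVP in the gas phase is 19.2 kcal/mol above the minimum at the reactant end of the path, with C4-C9 at 2.16 Å (bond order 0.20), C6-O1 at 2.27 Å (0.08). The point at 77% of that stretch is not the path's end: its energy stands 36.2 kcal/mol above the minimum at the product end of the path. The step as drawn has a reaction energy of -17.0 kcal/mol in electronic energy between the minima at the two ends of the path at B3LYP-D3(BJ)/def2-SVP in the gas phase. At this level, that is more downhill than the forecaster's guess that the new bonding would roughly offset the two broken bonds.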